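The forecaster thought first of a four-centre closure in `[CH2:9]=[N:8]O[C:1](N)=[O:2]`, where a carbonyl group and a carbon-nitrogen double bond hang on the same bridging oxygen. As drawn, C1-N8 forms and C9-O2 forms, and the result is `NC12OCN1O2`, in which a three-membered ring and a four-membered ring share one edge.

Where on the path would the saddle point lie? The forecaster reasoned that the product would carry the cost of both small rings and would give up both pi systems. It reasoned that such a product should lie high above the reactant, and that the transition state should therefore come late.

Which of the two new contacts would be the tighter one at the top? The forecaster judged the closure of the three-membered ring to be the more demanding one geometrically, and it thought the contact across the four-membered ring to be the more flexible. It expected C1-N8 to be the shorter distance and C9-O2 the longer one, with both expected to stand beyond their final values.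

How high would the climb be? The forecaster argued that the amino group on C1 should resist the change of that carbon to a tetrahedral centre. It reasoned that the bridging oxygen should make N8 a poor partner for C1. With two pi bonds given up and two small rings made, the forecaster expected a very high barrier for a unimolecular step.

Now to the optimised saddle point, where the reacting atoms form a ring of four atoms. On the nitrogen side, the geometry has C1-N8 at 1.89 Å at the transition state, and the same bond ends as C1-N8 at 1.48 Å at the product end of the path. The blind forecast of 1.85 Å for C1-N8 at the transition state was 0.04 Å too short, which counts as a hit.

The oxygen side is the next distance to ask about. Here the structure shows C9-O2 at 1.50 Å, against C9-O2 at 1.44 Å at the product end of the path. For this contact, the blind forecast of 2.05 Å for C9-O2 at the transition state was 0.55 Å too long.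

How far have the two bonds come in electronic terms? A word on terms: by bond order is meant the Wiberg bond order in the IAO basis, by charge the IAO charge, at B3LYP-D3(BJ)/def2-SVP. In that measure C1-N8 stands at 37% of its change in bond order at the transition state, while C9-O2 stands at 87% of its change in bond order. The comparison is plain: the bond order of C9-O2 at the transition state, 0.81, is larger than that of C1-N8, 0.32. The two former double bonds stand at a C1-O2 bond order of 1.09 at the transition state and a C9-N8 bond order of 1.13. On average the two forming bonds stand at 62% of their change in bond order. As to the position of the top on the path, the blind forecast that the transition state would be late holds: the saddle point is late.

What does the step cost? For the energies, the level is ωB97M-V/def2-TZVP//B3LYP-D3(BJ)/def2-SVP in the gas phase and the energies are given in electronic energy, unless something else is named; a barrier is counted from the minimum at the reactant end of the path. The two ends of the path are separated by a 40.7 kcal/mol reaction energy in electronic energy between the minima at the two ends of the path at ωB97M-V/def2-TZVP//B3LYP-D3(BJ)/def2-SVP in the gas phase. Two other functionals were tried on the same geometries: one returns a 55.8 kcal/mol barrier in electronic energy above the minimum at the reactant end of the path at B3LYP-D3(BJ)/def2-SVP in the gas phase. The second returns a 53.4 kcal/mol barrier in electronic energy above the minimum at the reactant end of the path at M06-2X/def2-TZVP//B3LYP-D3(BJ)/def2-SVP in the gas phase. The reference treatment yields a 51.4 kcal/mol barrier in electronic energy above the minimum at the reactant end of the path at ωB97M-V/def2-TZVP//B3LYP-D3(BJ)/def2-SVP in the gas phase. The blind forecast of 65.0 kcal/mol for the barrier in electronic energy above the minimum at the reactant end of the path at ωB97M-V/def2-TZVP//B3LYP-D3(BJ)/def2-SVP in the gas phase was 13.6 kcal/mol too high.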